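What happens to the bonds when this nitrone meets this alkyne, and how high is the barrier?

Good question, and the place to start is the drawing itself, so let us take the groups one at a time. The reaction as drawn is `COC(=O)C[N+:6](=[CH2:5])[O-:4].Fc1ccccc1[C:8]#[CH:2]>>COC(=O)C[N:6]1[CH2:5][CH:2]=[C:8](c2ccccc2F)[O:4]1`. In the nitrone, N6 carries the formal positive charge and has three neighbours: O4, which carries the formal negative charge; the methylene carbon C5, joined to it by a double bond; and a second methylene that leads on to the methyl ester group. C5 itself bears two hydrogens. In the alkyne, C8 bears the aromatic ring, with its fluorine on the neighbouring ring position, and C2 is the terminal carbon, which bears one hydrogen.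

The step drawn here, read from left to right, is a 1,3-dipolar cycloaddition of a nitrone to an alkyne.

Now compare the two sides of the arrow, atom by atom. Two bonds form, C5-C2 and O4-C8. The product is drawn with a five-membered ring. That ring runs through N6, C5, C2, C8 and O4. C5-N6 drops to a single bond. C2-C8 is drawn triple on the left of the arrow and double on the right. The aromatic ring stays on C8, and the arm with the ester group stays on N6.

To read the numbers that come, you need two conventions. Unless the sentence names something else, read every energy as electronic energy at B3LYP-D3(BJ)/def2-SVP in the gas phase and every barrier as measured from the complex of the two partners. Charges are IAO charges and bond orders are Wiberg bond orders in the IAO basis.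

How far apart do C5 and C2 stand, and O4 and C8, on the way up to the transition state? 24% of the way along the stretch of the path in which the bonds change, the electronic energy at B3LYP-D3(BJ)/def2-SVP in the gas phase lies 11.1 kcal/mol above the complex of the two partners; C5-C2 measures 2.40 Å (bond order 0.16), O4-C8 measures 2.38 Å (0.13).

Where does the transition state lie? The transition state comes at 38% of the stretch of the path in which the bonds change.

How high does it stand? The computed climb comes out as a 13.2 kcal/mol barrier at B3LYP-D3(BJ)/def2-SVP in the gas phase, in electronic energy, above the complex of the two partners. Beside it stands a 16.0 kcal/mol barrier at ωB97M-V/def2-TZVP//B3LYP-D3(BJ)/def2-SVP in the gas phase, in electronic energy, above the complex of the two partners.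

Is this transition state early or late? Early or late is judged here by the bond orders: on average the two forming bonds have come 29% of their way at the transition state (early under 40%, late over 60%), which makes it early; the place on the way, in per cent of the stretch, is a second measure.

As for the course of the path, along the path the bonds change in one stage.

And what do C5-C2 and O4-C8 measure at a point past the transition state? 97% of the way along the stretch of the path in which the bonds change, the electronic energy at B3LYP-D3(BJ)/def2-SVP in the gas phase lies 32.8 kcal/mol below the complex of the two partners; C5-C2 measures 1.54 Å (bond order 0.99), O4-C8 measures 1.53 Å (0.91). From the point at 97% of that stretch the energy has 13.6 kcal/mol yet to fall to the minimum at the product end of the path. The calculation gives a reaction energy of -46.4 kcal/mol at B3LYP-D3(BJ)/def2-SVP in the gas phase, in electronic energy, between the minima at the two ends of the path.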